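`C/[N:7]=[CH:6]/[CH:1]=[C:2](/[N+](=O)[O-])[CH3:9]>>C[NH:7]/[CH:6]=[CH:1]\[C:2]([N+](=O)[O-])=[CH2:9]`

`C/[N:7]=[CH:6]/[CH:1]=[C:2](/C1CCCC1)[CH3:9]>>C[NH:7]/[CH:6]=[CH:1]\[C:2](C1CCCC1)=[CH2:9]`

Each of the two reactions drawn here, read from left to right, is a [1,5] sigmatropic shift of hydrogen from a methyl group, cis to the imine carbon and facing the lone pair of nitrogen, to the nitrogen of a 1-azadiene, giving a dienamine.

Same in both reactions: the chain of N7, C6, C1 and C2, with a methyl group on N7 and the methyl carbon C9 on C2. In each reactant, N7 and C6 share a double bond, C1 and C2 share another, and a single bond joins C6 to C1.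

The bond changes are the same for the nitro member and the cyclopentyl member. H9-C9 breaks and H9-N7 forms. In the same step, C9-C2 rises to a double bond, C1-C6 rises to a double bond, C2-C1 drops to a single bond and C6-N7 drops to a single bond.

The one group that differs stands on C2: the nitro member has a nitro group there, attached through its nitrogen, and the cyclopentyl member has a cyclopentyl ring, attached through a ring carbon. C2 takes no part in H9-C9 or H9-N7, but it is bonded directly to C9, the carbon that loses H9, and its bonds to C9 and C1 both change.

In each product, N7 carries the former H9, its methyl group and C6, all through single bonds. C1-C6 and C9-C2 are the carbon-carbon double bonds, C9 is a methylene end, and the varied group is still on C2.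

Either member's barrier starts from the reactant at its lowest located minimum; no structure is optimised anew for either level: the geometries are those of B3LYP-D3(BJ)/def2-SVP; gaps of 1.0 kcal/mol or less are left uncalled; the numbers compared are electronic energies in the gas phase.

At B3LYP-D3(BJ)/def2-SVP, the nitro member has a barrier of 26.5 kcal/mol and the cyclopentyl member one of 25.6 kcal/mol; with 0.9 kcal/mol between the two, the barriers are too close to call.

The nitro member's barrier stands at 28.9 kcal/mol and the cyclopentyl member's at 27.3 kcal/mol at B3LYP-D3(BJ)/def2-TZVP: the cyclopentyl member has the lower barrier, by 1.6 kcal/mol.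

From B3LYP-D3(BJ)/def2-SVP to B3LYP-D3(BJ)/def2-TZVP the nitro member's barrier moves by +2.4 kcal/mol and the cyclopentyl member's by +1.7 kcal/mol; the cyclopentyl member's barrier less the nitro member's makes a gap of -0.9 kcal/mol before the change and of -1.6 kcal/mol after, a move of 0.7 kcal/mol.

Among 163 counted pairs that 135 reactions of the class form, a single barrier moves by a median of 1.7 kcal/mol, the gap of a pair by a median of 0.3 kcal/mol, signs left aside; eight of ten gaps stay within 0.8 kcal/mol; the order that is called at B3LYP-D3(BJ)/def2-SVP, in 91 pairs, stands at B3LYP-D3(BJ)/def2-TZVP in 82, is turned round in none and is too close to call in 9; the class's count takes in this pair too.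

Where a further pair of the class comes in, what the gap is at B3LYP-D3(BJ)/def2-SVP serves as the estimate at B3LYP-D3(BJ)/def2-TZVP, and eight of ten stay within 0.8 kcal/mol of that; a single barrier is another matter: its median move, 1.7 kcal/mol, is at least twice the gap's, 0.3 kcal/mol; the 0.8 kcal/mol comes from the spread of the gaps' moves and says nothing of the error of either level.

The gap of this pair moves by 0.7 kcal/mol, which lies within the 0.8 kcal/mol that covers eight cases of ten; too close to call at B3LYP-D3(BJ)/def2-SVP, the pair's order is called at B3LYP-D3(BJ)/def2-TZVP: the cyclopentyl member has the lower barrier.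

How often such an estimate holds was counted on some computed cases of the class; for further cases it may hold less often.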